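`COC(=O)O[C:1]1=[CH:2][C@H:4](c2ccccc2)[S:7](=O)(=O)[CH2:5]1>>COC(=O)O[C:1](/[CH:2]=[CH:4]/c1ccccc1)=[CH2:5].O=[S:7]=O`

`O=C[C:1]1=[CH:2][C@@H:4](c2ccccc2)[S:7](=O)(=O)[CH2:5]1>>O=C[C:1](/[CH:2]=[CH:4]/c1ccccc1)=[CH2:5].O=[S:7]=O`

Read from left to right, both reactions drawn here are of one class: each is a cheletropic loss of sulfur dioxide from a 3-sulfolene to a diene.

Common to the methoxycarbonyloxy member and the formyl member is a five-membered ring of four carbons and one sulfur. In this ring S7 carries two oxygens and stands between C4 and C5; C4 bears a phenyl group and one hydrogen, C5 is a methylene carbon, and C1 and C2 are joined by the ring's double bond, with one hydrogen on C2. In both members two bonds break and none forms: C4-S7 and C5-S7, the two bonds that hold the sulfur in the ring. In the same step C2-C1 drops to a single bond, while C4-C2 rises to a double bond and C1-C5 rises to a double bond. The one group that is changed sits on C1. In the methoxycarbonyloxy member it is a methoxycarbonyloxy group, joined to C1 through an oxygen; in the formyl member it is a formyl group, joined to C1 through its carbon. C1 stays bonded to this group, to C2 and to C5; it stands directly next to C5, which loses its bond to S7, and two bonds away from C4, which loses the other. Each member yields sulfur dioxide, which holds S7, and an open-chain diene: C5 is its terminal methylene, C1 carries the group, and the C4-C2 double bond, drawn trans, bears the phenyl group on C4.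

The numbers compared are electronic energies at B3LYP-D3(BJ)/def2-SVP; both media are asked on one set of geometries, optimised in the gas phase; both members' barriers are counted from the reactant at its lowest located minimum; gaps of 1.0 kcal/mol or less are left uncalled.

In the gas phase one finds a barrier of 15.5 kcal/mol for the methoxycarbonyloxy member and of 15.7 kcal/mol for the formyl member: 0.2 kcal/mol apart, and so too close to call.

In a conductor-like polarizable continuum model of acetonitrile, the methoxycarbonyloxy member has a barrier of 15.2 kcal/mol and the formyl member one of 16.8 kcal/mol, a gap of 1.6 kcal/mol with the methoxycarbonyloxy member as the lower.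

Going from the gas phase to the conductor-like model of acetonitrile, the barrier of the methoxycarbonyloxy member moves by -0.3 kcal/mol, that of the formyl member by +1.1 kcal/mol: the gap (the formyl member's barrier less the methoxycarbonyloxy member's) goes from +0.2 kcal/mol to +1.6 kcal/mol and so moves by 1.4 kcal/mol.

Taking the counted pairs of the class together, 397 pairs of 293 reactions, 0.9 kcal/mol is the median size of a barrier's move and 0.7 kcal/mol that of a gap's; eight of ten gaps move by 1.5 kcal/mol or less; the order that is called in the gas phase, in 225 pairs, stands in the conductor-like model of acetonitrile in 173, is turned round in 1 and is too close to call in 51; this pair is one of those counted.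

For a further pair of this class, the gap in the conductor-like model of acetonitrile is estimated as the gap in the gas phase, plus or minus 1.5 kcal/mol in eight cases of ten; the barriers themselves move somewhat further: 0.9 kcal/mol in the median against 0.7 kcal/mol, less than twice as far; how true the continuum model is lies outside these numbers.

Here the gap moves by 1.4 kcal/mol and so lies within the 1.5 kcal/mol that eight of ten keep; too close to call in the gas phase, the pair's order is called in the conductor-like model of acetonitrile: the methoxycarbonyloxy member has the lower barrier.

How often such an estimate holds was counted on some computed cases of the class; for further cases it may hold less often.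

The gas-phase barriers are better taken from ωB97M-V/def2-TZVP, which on the same geometries gives 29.2 kcal/mol for the methoxycarbonyloxy member and 29.9 kcal/mol for the formyl member.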